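Question: for the ring opening `[H]/N=[C:6]1\[O:1][CH2:3][CH:7]=[CH:5]1>>N=[C:6]=[CH:5][CH2:7][CH:3]=[O:1]`, how high is the barrier, how long are C7-H3 and C6-O1 at the transition state, and where on the path does the saddle point stand?

The forecaster thought at once of a five-membered ring that opens while a hydrogen moves. As drawn, the reactant `[H]/N=[C:6]1/[CH:5]=[CH:7][CH2:3][O:1]1` is a ring of five atoms in which O1 links C6 and C3, and C6 bears the imino group outside the ring. In the product `N=[C:6]=[CH:5][CH2:7][CH:3]=[O:1]` the ring is gone. C6-O1 breaks, C3-H3 breaks, and C7-H3 forms. C3-O1 rises to a double bond, C6-C5 rises to a double bond, and C5-C7 drops to a single bond. The reacting atoms form a ring of six atoms at the transition state.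

The forecaster reasoned that the two events would be coupled. It reasoned that loosening the carbon-oxygen bond would push electron density onto the oxygen, and that the imino nitrogen could relieve the carbon left behind. The forecaster pictured this opened, polarized arrangement as what would then send the hydrogen across to the neighbouring carbon. The forecaster held that such a shift should be costly, since the hydrogen would have to pass through a bridging arrangement with poor overlap. A high barrier was therefore expected. The forecaster argued that the carbon-oxygen bond would have to be substantially broken before the hydrogen transfer could become favourable, so that bond was expected to be long at the saddle point. The hydrogen was expected to stand roughly midway between its two carbons, with the new bond to carbon still somewhat stretched. The forecaster concluded that the ring opening and the hydrogen transfer would both be advanced at the saddle point, so it expected a late transition state.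

Now the geometry that the calculation gives. In the ring the two bonds that must break start as C6-O1 at 1.38 Å at the reactant end of the path and C3-H3 at 1.11 Å. The saddle point shows lengths of 1.24 Å for C7-H3 and 1.57 Å for C3-H3 and 1.56 Å for C6-O1 at the transition state. It thus has the hydrogen further toward C7 than the roughly midway position that was forecast. It carries a single imaginary frequency of 895i cm-1. The motion along that mode can be divided among the bonds: of the stretching of the three forming and breaking bonds in the imaginary mode, C3-H3 makes up 72%, and of the stretching of the three forming and breaking bonds in the imaginary mode, C6-O1 makes up 2%.

How far has each bond gone? For what comes next, bond orders are Wiberg bond orders in the IAO basis and charges are IAO charges, at B3LYP-D3(BJ)/def2-SVP. The calculation finds that C3-H3 has made 71% of its change in bond order at the transition state and that C7-H3 has made 64% of its change in bond order. For the ring bond, C6-O1 has made 29% of its change in bond order. The calculation also finds that C7-H3 is further along than C6-O1 at the transition state, and along the path C6-O1 lags behind C3-H3. Over the three bonds, on average the three forming and breaking bonds stand at 54% of their change in bond order at the transition state, and the calculation gives a synchronicity of 0.76 at the transition state. As for the course of the whole event, along the path the bonds change in one stage.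

The charges on the moving hydrogen are the next question. The calculation gives 0.14 e on H3 at the reactant end of the path and then 0.19 e on H3 at the transition state.

Then the energies. Here the level is ωB97M-V/def2-TZVP//B3LYP-D3(BJ)/def2-SVP in the gas phase and the energies are given in electronic energy, unless something else is named; a barrier is counted from the minimum at the reactant end of the path. The calculation gives a 62.8 kcal/mol barrier in electronic energy above the minimum at the reactant end of the path at ωB97M-V/def2-TZVP//B3LYP-D3(BJ)/def2-SVP in the gas phase. For the step as a whole it gives a reaction energy of 22.9 kcal/mol in electronic energy between the minima at the two ends of the path at ωB97M-V/def2-TZVP//B3LYP-D3(BJ)/def2-SVP in the gas phase.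

The guesses can now be taken one at a time. On the height of the climb: the blind forecast of 50.0 kcal/mol for the barrier in electronic energy above the minimum at the reactant end of the path at ωB97M-V/def2-TZVP//B3LYP-D3(BJ)/def2-SVP in the gas phase came out 12.8 kcal/mol too low. On the new bond to hydrogen: the blind forecast of 1.35 Å for C7-H3 at the transition state came out 0.11 Å too long, which counts as a hit. On the ring bond: the forecast of 2.20 Å for C6-O1 came out 0.64 Å too long. On the place of the saddle point: the blind forecast that the transition state would be late does not hold: the saddle point is central.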